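In `O=c1[cH:1][cH:4][c:2](C(F)(F)F)[cH:8]o1` the ring oxygen sits on C8 and the lactone carbonyl carbon on C1, while the trifluoromethyl group stands on C2, the neighbour of C8; C4 links C2 to C1 and carries a hydrogen. In `[CH:5]#[C:3]c1ncco1` the oxazole ring is joined to C3 through its carbon between oxygen and nitrogen, and the terminal C5 carries a hydrogen. The reaction as drawn is `O=c1o[cH:8][c:2](C(F)(F)F)[cH:4][cH:1]1.c1coc([C:3]#[CH:5])n1>>O=C1O[C@@H:8]2[C:2](C(F)(F)F)=[CH:4][C@H:1]1[CH:5]=[C:3]2c1ncco1`. As drawn, from left to right, this step is a Diels-Alder reaction of a 2-pyrone with an alkyne. Two bonds form, C1-C5 and C8-C3. C2-C8 and C1-C4 drop to single bonds, C4-C2 rises to a double bond, and C5-C3 drops from a triple to a double bond.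

From the structures one would expect both new bonds to close in one stage across a single transition state. The forecaster reasoned that the trifluoromethyl group and the lactone carbonyl would drain electron density from the pyrone. The main interaction should then run from the alkyne toward the pyrone. The forecaster mistook C1 for the more electrophilic end of the diene, which in this pyrone is C8. The terminal C5 should carry the larger share of the donating orbital, so, on that mistaken view of C1, C1-C5 would be expected to change before C8-C3. The forecaster judged that a less reactive alkyne and the lost delocalization of the ring would make the transition state central. The forecaster reasoned that the distortion of ring and alkyne would govern the height of the barrier.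

Unless something else is named, an energy here is an electronic energy at B3LYP-D3(BJ)/def2-SVP in the gas phase, and a barrier is counted from the complex of the two partners. Bond orders are Wiberg bond orders in the IAO basis and charges are IAO charges. The two distances to follow are C1-C5 and C8-C3. 4% into the stretch of the path in which the bonds change, the electronic energy at B3LYP-D3(BJ)/def2-SVP in the gas phase stands at 14.5 kcal/mol above the complex of the two partners; C1-C5 is 2.62 Å long (bond order 0.06), C8-C3 is 2.59 Å long (0.06).

Where does the transition state lie? The transition state lies at 41% of the stretch of the path in which the bonds change. How long are C1-C5 and C8-C3 at that point? 41% into the stretch of the path in which the bonds change, the electronic energy at B3LYP-D3(BJ)/def2-SVP in the gas phase stands at 23.8 kcal/mol above the complex of the two partners; C1-C5 is 2.26 Å long (bond order 0.32), C8-C3 is 2.21 Å long (0.32). How high is the climb? The calculation gives a barrier in electronic energy above the complex of the two partners at ωB97M-V/def2-TZVP//B3LYP-D3(BJ)/def2-SVP in the gas phase that comes to 26.4 kcal/mol. The path's own profile holds a barrier in electronic energy above the complex of the two partners at B3LYP-D3(BJ)/def2-SVP in the gas phase that comes to 23.8 kcal/mol. The blind forecast of 26.0 kcal/mol for the barrier in electronic energy above the complex of the two partners at B3LYP-D3(BJ)/def2-SVP in the gas phase lies 2.2 kcal/mol over the calculated value. Concerning the position of the saddle point, the blind forecast that the transition state would be central does not hold: judged by how far the bond changes have come at the transition state, 32% on average (under 40% early, over 60% late), the transition state is early; the per cent of the stretch says where it lies on the way, which is another measure.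

How do C1-C5 and C8-C3 share the change? At the transition state, C8-C3 and C1-C5 are about equally far along. Over the stretch as a whole, C1-C5 reaches half of its change at 53% of the stretch of the path in which the bonds change, and C8-C3 reaches half of its change at 52% of that stretch. The blind forecast that C1-C5 would change before C8-C3 along the path stays open: the calculation does not settle it. The forecast that the path would run in one stage holds: along the path the bonds change in one stage.

The same two bonds, C1-C5 and C8-C3, are next in view. 96% into the stretch of the path in which the bonds change, the electronic energy at B3LYP-D3(BJ)/def2-SVP in the gas phase stands at 18.2 kcal/mol below the complex of the two partners; C1-C5 is 1.68 Å long (bond order 0.91), C8-C3 is 1.61 Å long (0.92). At 96% of that stretch the path is not yet at its end: the energy there lies 16.5 kcal/mol above the minimum at the product end of the path. The step comes with a reaction energy in electronic energy between the minima at the two ends of the path at B3LYP-D3(BJ)/def2-SVP in the gas phase that comes to -34.7 kcal/mol.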